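`O=[C:9]=[CH2:8].O=[C:4]=[CH:3]Cl`

The forecaster pictured both molecules as polarized cumulenes, each with a terminal carbon that should be nucleophilic and a central carbon that should be electrophilic. Which carbons should meet, then? The forecaster reasoned that the chlorine on C3 would make C4 the more electrophilic carbonyl carbon. C8, with no substituent, was thought to be the better nucleophile. C8-C4 should therefore be a real partial bond at the saddle point. C9-C3 should stay long and undeveloped, since C3 would become nucleophilic only once negative charge had reached its fragment. And how high should the climb be? The forecaster reasoned that the barrier would have to pay for twisting two cumulenes toward each other and for losing conjugation in both, and that polarization and the chlorine would offset part of that bill. What should the saddle point look like? The forecaster judged that the transition state would be central, since one bond should have come a good part of the way while the other should have hardly started.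

Now to the drawing itself. The step drawn here, read from left to right, is a [2+2] cycloaddition of two ketenes to a cyclobutane-1,3-dione. Partner A is `[CH2:8]=[C:9]=O`, which bears C8 and C9, and partner B is `O=[C:4]=[CH:3]Cl`, which bears C3 and C4. Which bonds must change? You can read that off the structures: C8 bonds to C4, and C9 bonds to C3. Two bonds form, and the product is a four-membered ring carrying two ketone groups and a chlorine.

Now for what the calculation gives. Unless something else is named, an energy here is an enthalpy at ωB97M-V/def2-TZVP on geometries from B3LYP-D3(BJ)/def2-SVP in the gas phase, and a barrier is counted from the separated molecules. Take the frontier orbitals, where you can compare the two pairings of occupied and empty levels. The gap from the HOMO of partner B to the LUMO of partner A at B3LYP-D3(BJ)/def2-SVP, 5.4 eV, is larger than the gap from the HOMO of partner A to the LUMO of partner B at B3LYP-D3(BJ)/def2-SVP, 4.6 eV. Next, ask what each partner pays to reach the saddle point. The electronic distortion energy of partner A at B3LYP-D3(BJ)/def2-SVP in the gas phase, 16.0 kcal/mol, is smaller than that of partner B, 37.8 kcal/mol. Set the bonding between them against those costs. The 16.0 kcal/mol of electronic energy to distort partner A, the 37.8 kcal/mol of electronic energy to distort partner B and the electronic interaction energy of -43.6 kcal/mol between them add up to the barrier of 10.2 kcal/mol in electronic energy above the separated molecules at B3LYP-D3(BJ)/def2-SVP in the gas phase. How high is the climb in enthalpy? On the geometries optimised at B3LYP-D3(BJ)/def2-SVP, the saddle point's and those of the minima on both sides, the barrier in enthalpy above the separated molecules in the gas phase comes to 11.6 kcal/mol at B3LYP-D3(BJ)/def2-SVP, 14.5 kcal/mol at B3LYP-D3(BJ)/def2-TZVP, 15.5 kcal/mol at M06-2X/6-311+G(d,p), 13.7 kcal/mol at M06-2X/6-31G(d) and 15.6 kcal/mol at ωB97M-V/def2-TZVP. The blind forecast of 28.0 kcal/mol for the barrier in enthalpy above the separated molecules at ωB97M-V/def2-TZVP//B3LYP-D3(BJ)/def2-SVP in the gas phase was 12.4 kcal/mol too high. The full step, from left to right, carries a -25.7 kcal/mol reaction energy in enthalpy between the separate, relaxed molecules of the two sides at ωB97M-V/def2-TZVP//B3LYP-D3(BJ)/def2-SVP in the gas phase.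

Turn now to the geometry of the saddle point. The optimised structure has C8-C4 measuring 1.62 Å at the transition state. The forecast of 1.85 Å for C8-C4 was 0.23 Å too long. And the other forming bond? In the same structure you find C9-C3 measuring 2.51 Å. The forecast of 2.60 Å for C9-C3 was 0.09 Å too long, which counts as a hit. For comparison, the path arrives at C8-C4 measuring 1.54 Å at the product end of the path and C9-C3 measuring 1.55 Å.

Charges are IAO charges and bond orders are Wiberg bond orders in the IAO basis, at B3LYP-D3(BJ)/def2-SVP. With that in hand, how far have the bonds come? The saddle point carries C8-C4 with a bond order of 0.79 at the transition state and C9-C3 with a bond order of 0.21. The carbon-carbon bonds that the partners bring along show C8-C9 with a bond order of 1.15 and C3-C4 with a bond order of 1.35. C8-C4 has covered 83% of the way to its product bond order, and C9-C3 has covered 23% of the way to its product bond order. As for charge, partner A has given up 0.41 e of charge at the transition state. The two forming bonds have made 53% of their change in bond order on average at the transition state. So where on the path does the saddle point lie? The blind forecast that the transition state would be central holds: the saddle point is central.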